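How high is the barrier of this step, and what does its transition state look like?

The forecaster's first thought on seeing the structures was that each ketene should carry an electrophilic central carbon and a nucleophilic terminal carbon. The step drawn here, read from left to right, is a [2+2] cycloaddition of two ketenes to a cyclobutane-1,3-dione. Partner A is `O=[C:5]=[CH:7]Br`, which bears C5 and C7, and partner B is `C[C:4](F)=[C:9]=O`, which bears C4 and C9. Partner A has its bromine on C7, and partner B has its methyl group and its fluorine on C4. Two bonds form, C7-C9 and C5-C4, and each joins a terminal carbon of one partner to the central carbon of the other.

The forecaster thought the substituents would tell which of these bonds should lead. It reasoned that bromine would pull density out of partner A and make C5 a stronger electrophile. The forecaster argued that the methyl group and the lone pairs of fluorine would feed C4 and make it the better nucleophile. It thought C7 would be a weaker nucleophile next to its bromine. The forecaster expected C5-C4 to be the shorter bond at the transition state and C7-C9 to trail it at a longer distance.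

For the height of the barrier, the forecaster reasoned that two orthogonal pi systems would have to twist toward each other. It assumed that considerable charge separation would develop on the way. The forecaster expected the polar substituents to lower that cost somewhat, compared with unsubstituted partners. The forecaster judged the transition state to be central overall, with one bond largely formed and the other still long.

Now the calculation. Energies are given in enthalpy at ωB97M-V/def2-TZVP//B3LYP-D3(BJ)/def2-SVP in the gas phase, unless something else is named, and a barrier is counted from the separated molecules. The step as a whole carries a -37.3 kcal/mol reaction energy in enthalpy between the separate, relaxed molecules of the two sides at ωB97M-V/def2-TZVP//B3LYP-D3(BJ)/def2-SVP in the gas phase. The climb to the saddle point comes out as an 8.5 kcal/mol barrier in enthalpy above the separated molecules at ωB97M-V/def2-TZVP//B3LYP-D3(BJ)/def2-SVP in the gas phase. The blind forecast of 27.0 kcal/mol for the barrier in enthalpy above the separated molecules at ωB97M-V/def2-TZVP//B3LYP-D3(BJ)/def2-SVP in the gas phase was 18.5 kcal/mol too high.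

What do the two forming bonds measure at the saddle point? The optimised structure has a C7-C9 distance of 1.82 Å at the transition state. The forecast of 2.50 Å for C7-C9 was 0.68 Å too long. For the other forming bond, the same structure has a C5-C4 distance of 2.96 Å. The forecast of 1.88 Å for C5-C4 was 1.08 Å too short. The finished ring has a C7-C9 distance of 1.55 Å at the product end of the path and a C5-C4 distance of 1.56 Å.

The frontier orbitals come next. Partner A has the HOMO of partner A at -6.5 eV at B3LYP-D3(BJ)/def2-SVP and the LUMO of partner A at -2.3 eV at B3LYP-D3(BJ)/def2-SVP. Partner B has the HOMO of partner B at -6.2 eV at B3LYP-D3(BJ)/def2-SVP and the LUMO of partner B at -1.9 eV at B3LYP-D3(BJ)/def2-SVP. Across the two partners, the gap from the HOMO of partner B to the LUMO of partner A at B3LYP-D3(BJ)/def2-SVP, 3.9 eV, is smaller than the gap from the HOMO of partner A to the LUMO of partner B at B3LYP-D3(BJ)/def2-SVP, 4.6 eV.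

How far has each bond come on the way to the ring? Bond orders are Wiberg bond orders in the IAO basis and charges are IAO charges, at B3LYP-D3(BJ)/def2-SVP. The two forming bonds carry a bond order of 0.53 for C7-C9 at the transition state and a bond order of 0.07 for C5-C4. The two carbon-carbon bonds of the ketenes carry a bond order of 1.33 for C7-C5 and a bond order of 1.50 for C4-C9. In terms of progress, C7-C9 stands at 56% of its change in bond order, and C5-C4 stands at 8% of its change in bond order. The two forming bonds have made 32% of their change in bond order on average, and the calculation adds a synchronicity of 0.24 at the transition state. The blind forecast that the transition state would be central does not hold: the saddle point is early.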